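`[H]/N=[CH:9]/[NH:7]N`

Question: what does replacing the amino group on N7 by a diamino(methoxy)methyl group do to the barrier for loss of molecular hydrogen from a formamidine, and what differs at the transition state?

Both reactants carry the same core. C9 bears H9 and is doubly bonded to an imine nitrogen, and N7, bonded to C9, bears H7. In `[H]/N=[CH:9]/[NH:7]N` the remaining group on N7 is an amino nitrogen; in `[H]/N=[CH:9]/[NH:7]C(N)(N)OC` it is a saturated carbon that carries two amino groups and a methoxy group. The changed group stands directly on N7, an atom that gives up a bond. As drawn in `[H]/N=[CH:9]/[NH:7]N>>[H][H].N=[C:9]=[N:7]N`, H7-H9 forms, C9-H9 breaks and N7-H7 breaks, and the reacting atoms make a ring of four atoms at the transition state.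

The forecaster reasoned that a nitrogen bound to N7 would pull electron density away inductively and would compete with the N7 lone pair. It reasoned that N7 would then be a poorer donor into the forming double bond to C9. The saturated carbon was expected to leave that lone pair more available, and its neighbouring heteroatoms were expected to help organise the departing H7. The forecaster expected the carbon-substituted member to have the lower barrier, by a margin it thought would be limited since the core change is shared.

For what follows, energies are given in electronic energy at ωB97M-V/def2-TZVP//B3LYP-D3(BJ)/def2-SVP in the gas phase, unless something else is named, and a barrier is counted from the minimum at the reactant end of the path. On the order of the two members, the blind forecast that the diamino(methoxy)methyl member would have the lower barrier does not hold: the barrier in electronic energy above the minimum at the reactant end of the path at ωB97M-V/def2-TZVP//B3LYP-D3(BJ)/def2-SVP in the gas phase for the amino member, 86.3 kcal/mol, is lower than that for the diamino(methoxy)methyl member, 95.7 kcal/mol. The blind forecast of 2.5 kcal/mol for the gap by which the diamino(methoxy)methyl member would lie below the other, both barriers taken in electronic energy above the minimum at the reactant end of the path at ωB97M-V/def2-TZVP//B3LYP-D3(BJ)/def2-SVP in the gas phase, came out 11.9 kcal/mol too large. From one member to the other, the barrier in electronic energy above the minimum at the reactant end of the path at ωB97M-V/def2-TZVP//B3LYP-D3(BJ)/def2-SVP in the gas phase of the diamino(methoxy)methyl member lies 9.4 kcal/mol above that of the amino member.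

Now the transition states; by bond order is meant the Wiberg bond order in the IAO basis, by charge the IAO charge, at B3LYP-D3(BJ)/def2-SVP. The group stands on N7. The bond to ask about at once is N7-H7: in the optimised structures N7-H7 at the transition state of the amino member, 1.68 Å, is longer than that bond at the transition state of the diamino(methoxy)methyl member, 1.34 Å. For the bond from carbon to hydrogen, C9-H9 at the transition state of the amino member, 1.32 Å, is shorter than that bond at the transition state of the diamino(methoxy)methyl member, 1.57 Å. For the new bond between the two hydrogens, H7-H9 at the transition state of the amino member, 0.98 Å, is shorter than that bond at the transition state of the diamino(methoxy)methyl member, 1.04 Å. Within the amino member, at the transition state of the amino member, C9-H9 is less advanced than N7-H7, and N7-H7 is further along than H7-H9 at the transition state of the amino member. Within the other, at the transition state of the diamino(methoxy)methyl member, C9-H9 and N7-H7 are about equally far along, and at the transition state of the diamino(methoxy)methyl member, C9-H9 is further along than H7-H9. As to position along the path, the transition state is central in both members. Where the step ends, the reaction energy in electronic energy between the minima at the two ends of the path at ωB97M-V/def2-TZVP//B3LYP-D3(BJ)/def2-SVP in the gas phase for the amino member, 32.3 kcal/mol, and that for the diamino(methoxy)methyl member, 31.3 kcal/mol, are about the same.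

The charges on the ring atoms come next. On nitrogen, the charge on N7 at the transition state of the diamino(methoxy)methyl member, -0.39 e, is more negative than that at the transition state of the amino member, -0.23 e, and on its hydrogen the charge on H7 at the transition state of the amino member, 0.11 e, is more negative than that at the transition state of the diamino(methoxy)methyl member, 0.23 e. On carbon, the charge on C9 at the transition state of the amino member, 0.15 e, is more negative than that at the transition state of the diamino(methoxy)methyl member, 0.33 e. Which charge on H9 goes with the lower barrier in this pair?

In this pair the lower barrier in electronic energy above the minimum at the reactant end of the path at ωB97M-V/def2-TZVP//B3LYP-D3(BJ)/def2-SVP in the gas phase goes with the more positive charge on H9 at the transition state.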